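`[N-:3]=[N+:9]=[O:8].CC(=O)OC[C:5]1=[CH:6]CCC1`

The ring of atoms in which the bonds change has five members, C5, C6, O8, N9 and N3, and the step as drawn is `[N-:3]=[N+:9]=[O:8].CC(=O)OC[C:5]1=[CH:6]CCC1>>CC(=O)OC[C@:5]12CCC[C@H:6]1[O:8][N:9]=[N:3]2`. As drawn, from left to right, this step is a 1,3-dipolar cycloaddition of nitrous oxide to an alkene.

Left side, two molecules. Nitrous oxide is a chain of three atoms running N3, N9, O8, drawn with a formal plus on N9 and a formal minus on N3. Its partner is a cyclopentene, a five-membered carbon ring whose one double bond is C5-C6. C5 carries an acetoxymethyl arm, an acetate ester tied on through its methylene, and C6 carries one hydrogen.

Right side, one molecule, a fused bicycle of two five-membered rings sharing C5-C6, one of them all carbon. The two new bonds are O8-C6, from the oxygen end of the chain to the carbon with the hydrogen, and N3-C5, from the nitrogen end to the carbon with the arm. C5-C6 drops to a single bond. O8-N9 drops to a single bond as well. No bond drawn on the left is gone outright; what is gone from the drawing is the pair of formal charges on N3 and N9. C5 is now a quaternary carbon, and C5 and C6 are both drawn as stereocentres with a defined configuration.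

In this class two molecules become one; for both reaction energies the reactant side's energy is taken off the product side's: a difference between the separate, relaxed molecules of the two sides; geometries, harmonic frequencies and energies are all computed at B3LYP-D3(BJ)/def2-SVP in the gas phase; 298.15 K, every species an ideal gas at 1 atm. The electronic reaction energy of this step, -12.6 kcal/mol, becomes 2.5 kcal/mol in free energy: the correction amounts to +15.1 kcal/mol. +13.2 kcal/mol is the entropy term by itself: two freely moving molecules have become one, which trades translation and rotation for vibration; the rest of the correction, +1.9 kcal/mol, is zero-point energy and thermal enthalpy. Over 22,021 computed steps of every class in which two molecules become one (up to 28 non-hydrogen atoms), +18.1 kcal/mol is the median correction, and from +16.1 kcal/mol to +19.7 kcal/mol lie four in five; so a step of no known class is estimated by its electronic reaction energy plus 18.1 kcal/mol, with 2.0 kcal/mol as the margin. The margin is too narrow for some kinds of joining, though, whose correction is only about 15 kcal/mol. Counting this class alone, 152 steps give a median correction of +14.3 kcal/mol, four in five between +13.6 kcal/mol and +15.3 kcal/mol; the step told here stands inside that range. With the class known, add 14.3 kcal/mol to a further step's electronic reaction energy to get the one in free energy, with a margin of 1.0 kcal/mol, that range's farthest reach from its median; what the margin covers is the correction's spread, not the error of a reaction energy. For this step the count of molecules alone leads to 5.5 kcal/mol, the calculation to 2.5 kcal/mol: a gap of 3.0 kcal/mol, outside the count's margin of 2.0 kcal/mol. By the class's median, -12.6 kcal/mol plus 14.3 kcal/mol, the estimate for this step is 1.7 kcal/mol: a gap of 0.8 kcal/mol to the computed 2.5 kcal/mol, inside the class's margin of 1.0 kcal/mol; on this step the class's rule is the closer of the two.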